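`C[C:6]1=[CH:1][C@H:9](C)[C:7](=[O:4])[CH2:3]1`

Reacting atoms first: C7 is the ketone carbon, with O4 on it, and its two ring neighbours differ. C9 carries a methyl group and one hydrogen, while C3 is a methylene. C6 bears the other methyl group, and C1 has a single hydrogen. Labelled, the step reads `C[C:6]1=[CH:1][C@H:9](C)[C:7](=[O:4])[CH2:3]1>>C[C:6](/[CH:1]=[CH:9]/C)=[CH2:3].[C-:7]#[O+:4]`. As drawn, from left to right, this step is a cheletropic loss of carbon monoxide from a cyclic ketone to a diene. The left side is one molecule, a five-membered ring with one carbon-carbon double bond. The right side has two molecules: an open-chain diene and carbon monoxide. C9-C7 and C3-C7 break, and the ring opens. C1-C6, the double bond of the ketone, drops to a single bond. C9-C1 rises to a double bond, drawn E, and C6-C3 rises to a double bond with a methylene end. C7-O4, double in the ketone, is drawn triple in carbon monoxide, with a formal minus on C7 and a formal plus on O4. C9 is a stereocentre in the ketone and a double-bond carbon in the diene. Each reaction energy is taken between the separate, relaxed molecules of the two sides; one set of geometries, optimised at B3LYP-D3(BJ)/def2-SVP, serves both levels; the comparison is of electronic energies in the gas phase. For this step the calculation gives a reaction energy of 21.9 kcal/mol at M06-2X/def2-TZVP and of 23.7 kcal/mol at ωB97M-V/def2-TZVP, a shift of +1.8 kcal/mol. Within the class, over 454 counted steps, the median shift is +1.8 kcal/mol and eight of ten fall between +1.0 kcal/mol and +2.6 kcal/mol; among those counted, this step lies inside that span. As to a further step of the class, add 1.8 kcal/mol to the value at M06-2X/def2-TZVP, and the result estimates that step's reaction energy at ωB97M-V/def2-TZVP, give or take 0.8 kcal/mol (how far that span reaches from its median); what the margin covers is the shift's spread among the counted steps, not the error of either level. On this step 21.9 kcal/mol plus 1.8 kcal/mol gives 23.7 kcal/mol, which is the value computed at ωB97M-V/def2-TZVP to the tenth.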